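The bonds to make and break can be read straight off `c1cc[c:1]([N+:6]#[C-:4])c(C2OCCO2)c1>>c1cc[c:1]([C:4]#[N:6])c(C2OCCO2)c1`: C1-C4 forms and C1-N6 breaks. The step drawn here, read from left to right, is a rearrangement of an isocyanide to a nitrile.

One molecule goes in and one comes out, and there is no partner to keep track of. Start with the left-hand structure, `[C-:4]#[N+:6][c:1]1ccccc1C1OCCO1`. C1 is a carbon of a benzene ring, and it carries the isocyano group through N6. That group is a chain of two atoms: N6 stands between C1 and C4, and C4 is the open end. N6 has a triple bond to C4, and the drawing gives N6 a formal plus charge and C4 a formal minus charge.

The right-hand structure, `[N:6]#[C:4][c:1]1ccccc1C1OCCO1`, has the same atoms joined in a new order. C1 now carries the cyano group through C4, and N6 is the open end. The triple bond between these two atoms is still drawn, and both are drawn with no formal charge.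

Now count the neighbours of each reacting atom. C1 has three on both sides: two ring carbons and one atom of the group. C4 goes from one neighbour, N6, to two, N6 and C1. N6 goes from two neighbours, C1 and C4, to one, C4. So the two-atom group stays on the same ring carbon and turns end for end. One bond forms, one breaks, and both of them end at C1.

What else stands near C1? One ring carbon next to it carries a hydrogen. The other ring carbon next to it carries a cyclic acetal, a dioxolane ring, which is a five-membered ring of three carbons and two oxygens. This ring is joined to the benzene ring through its carbon between the two oxygens, and that acetal carbon also bears one hydrogen. The two remaining carbons of the dioxolane ring are methylene carbons, bonded to each other. The acetal therefore stands ortho to the reacting group, and its acetal carbon lies two bonds from C1. The other four carbons of the benzene ring each carry a hydrogen. The benzene ring and the acetal are drawn alike on both sides of the arrow.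

Energies are electronic, at B3LYP-D3(BJ)/def2-SVP in the gas phase, counted from the minimum at the reactant end of the path; how far a bond has come means the share made of its change in Wiberg bond order between the path's two ends. This step's barrier is 42.2 kcal/mol and its reaction energy -19.1 kcal/mol. The saddle point in numbers: C1-C4 1.64 Å (bond order 0.68) and C1-N6 1.78 Å (bond order 0.45). There the two forming and breaking bonds have come 60% of their way on the mean; in its class, 195 steps computed alike, the median is 61% and eight of ten lie between 53% and 62%: this step lies inside that span. Three classes, computed alike and ordered by their median reaction energies, each with that median and, behind it, the median of how far the bonds have come at its saddle points: an addition of a singlet carbene to an alkyne (a cyclopropene forms), 45 steps: -66.8 kcal/mol, 26%; this step's class, 195 steps: -19.3 kcal/mol, 61%; a cheletropic loss of carbon monoxide from a cyclic ketone to a diene, 333 steps: +28.4 kcal/mol, 58%. Eight of ten or more of the steps of this step's class keep within 8 points of its median; allow for as much on a next step of the class.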